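Bonds to be made and broken, by atom label, come from this drawing: `CC(C)[C:9](=[O:5])[N-:6][N+:4]#[C:2]c1ccccc1>>CC(C)[c:9]1[o:5][c:2](-c2ccccc2)[n:4][n:6]1`. As drawn, from left to right, this step is a ring closure of an N-acyl nitrile imine to a 1,3,4-oxadiazole. The reactant, `CC(C)[C:9](=[O:5])[N-:6][N+:4]#[C:2]c1ccccc1`, is an open chain with a negative charge on N6 and a positive charge on N4, and N6 is bonded to N4. C2 is the end carbon of the chain: it is triply bonded to N4 and carries the phenyl ring. O5 is the carbonyl oxygen on C9, and C9 also carries the isopropyl group and N6. C2-O5 forms, and no bond breaks. C2-N4 drops from a triple to a double bond, C9-O5 drops to a single bond, and N6-C9 rises to a double bond. In the product, `CC(C)[c:9]1[n:6][n:4][c:2](-c2ccccc2)[o:5]1`, the formal charges are gone and five atoms form a ring: C9, O5, C2, N4 and N6, in that order. O5 stands between the two ring carbons, and the two ring nitrogens are bonded to each other. Barriers are told in electronic energy, at B3LYP-D3(BJ)/def2-SVP; nothing was optimised in a solvent model: the gas-phase geometries are kept, and the energy in such a model is computed on them as they are; as its zero a barrier has the reactant at its lowest located minimum. In the gas phase this step's barrier is 6.8 kcal/mol; in a conductor-like polarizable continuum model of acetonitrile it is 8.2 kcal/mol: the change of medium shifts the barrier by +1.4 kcal/mol. In the class as counted, 134 steps, the shifts centre on a median of +1.5 kcal/mol, with eight of ten inside +0.6 kcal/mol to +1.9 kcal/mol; this step belongs to those counted and lies within that span. Where a further step of this class comes in, the barrier in the conductor-like model of acetonitrile is estimated as the one in the gas phase plus 1.5 kcal/mol; the margin that goes with the estimate is 0.9 kcal/mol (so far does the span reach from its median); what the margin covers is the shift's spread among the counted steps, not a model's error; more than half of the median shift is margin here (0.9 kcal/mol of 1.5 kcal/mol): the direction carries to a further step, the size much less so. On the present step 6.8 kcal/mol plus 1.5 kcal/mol comes out at 8.3 kcal/mol; the calculation in the conductor-like model of acetonitrile gives 8.2 kcal/mol, so that 0.1 kcal/mol lies between the two, inside the margin; had nothing been added, 1.4 kcal/mol would lie between the two.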